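Two new bonds have to be made in `C[C:2](=[CH2:8])[C:3](F)=[CH2:1].Fc1cc(F)cc([CH:5]=[O:6])c1>>C[C:2]1=[C:3](F)[CH2:1][C@@H:5](c2cc(F)cc(F)c2)[O:6][CH2:8]1`: C1-C5, from one methylene end of the diene to the aldehyde carbon, and C8-O6, from the other methylene end to the aldehyde oxygen. No bond breaks outright in the drawing. C1-C3 drops to a single bond, C2-C8 drops to a single bond and C5-O6 drops to a single bond, while C3-C2 rises to a double bond. The fluorine stays on C3 and the methyl group stays on C2, and the difluorophenyl ring stays on C5.

As drawn, from left to right, this step is a hetero-Diels-Alder reaction of a diene with a heterodienophile.

As somebody who has to decide whether to try a step like this, I have plain questions. How high is the barrier? How much does that figure depend on the level chosen? What comes back once the ring has closed? The saddle point and the minima on both sides were optimised at B3LYP-D3(BJ)/def2-SVP in the gas phase, and every other level here is a single point on those same structures. At the saddle point the reacting atoms form a ring of six atoms, and the shape is exo. The setting, unless another is named: electronic energy, B3LYP-D3(BJ)/def2-SVP, the gas phase, with a barrier measured from the separated molecules.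

I read the shifts before any barrier itself, one level at a time. The level nearest in name to the geometry's own comes up for a look at the start. Going from B3LYP-D3(BJ)/def2-SVP to B3LYP/6-31G(d)//B3LYP-D3(BJ)/def2-SVP, in electronic energy in the gas phase, raises the barrier, counted from the separated molecules, by 7.0 kcal/mol. Then comes a different name altogether. Going from B3LYP-D3(BJ)/def2-SVP to M06-2X/6-311+G(d,p)//B3LYP-D3(BJ)/def2-SVP, in electronic energy in the gas phase, raises the barrier, counted from the separated molecules, by 4.1 kcal/mol. The last name on my page comes with two basis sets, and I take them one after the other. Going from B3LYP-D3(BJ)/def2-SVP to ωB97X-D/def2-SVP//B3LYP-D3(BJ)/def2-SVP, in electronic energy in the gas phase, raises the barrier, counted from the separated molecules, by 3.1 kcal/mol. Its partner is the remaining one. Going from B3LYP-D3(BJ)/def2-SVP to ωB97X-D/def2-TZVP//B3LYP-D3(BJ)/def2-SVP, in electronic energy in the gas phase, raises the barrier, counted from the separated molecules, by 6.3 kcal/mol.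

Now the barriers themselves, in the same order of levels. The reference point is the geometry's own level, where the calculation arrives at a 20.0 kcal/mol barrier at B3LYP-D3(BJ)/def2-SVP in the gas phase, in electronic energy, above the separated molecules. Next in line stands a 27.0 kcal/mol barrier at B3LYP/6-31G(d)//B3LYP-D3(BJ)/def2-SVP in the gas phase, in electronic energy, above the separated molecules. The name after that brings a 24.1 kcal/mol barrier at M06-2X/6-311+G(d,p)//B3LYP-D3(BJ)/def2-SVP in the gas phase, in electronic energy, above the separated molecules. The first of the last pair comes to a 23.1 kcal/mol barrier at ωB97X-D/def2-SVP//B3LYP-D3(BJ)/def2-SVP in the gas phase, in electronic energy, above the separated molecules. Its partner comes to a 26.3 kcal/mol barrier at ωB97X-D/def2-TZVP//B3LYP-D3(BJ)/def2-SVP in the gas phase, in electronic energy, above the separated molecules.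

The other end of the step is a separate question: how much energy comes back when the product has formed? On the geometry's own level the answer is a reaction energy of -24.6 kcal/mol at B3LYP-D3(BJ)/def2-SVP in the gas phase, in electronic energy, between the separate, relaxed molecules of the two sides. In the same order as before, the next entry is a reaction energy of -18.1 kcal/mol at B3LYP/6-31G(d)//B3LYP-D3(BJ)/def2-SVP in the gas phase, in electronic energy, between the separate, relaxed molecules of the two sides. After it stands a reaction energy of -27.0 kcal/mol at M06-2X/6-311+G(d,p)//B3LYP-D3(BJ)/def2-SVP in the gas phase, in electronic energy, between the separate, relaxed molecules of the two sides. The last pair opens with a reaction energy of -30.9 kcal/mol at ωB97X-D/def2-SVP//B3LYP-D3(BJ)/def2-SVP in the gas phase, in electronic energy, between the separate, relaxed molecules of the two sides. It closes with a reaction energy of -24.8 kcal/mol at ωB97X-D/def2-TZVP//B3LYP-D3(BJ)/def2-SVP in the gas phase, in electronic energy, between the separate, relaxed molecules of the two sides.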